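For the step `C=[C:6]1C[C:8](N)=[C:9](C)[NH:3]1>>[H]/[N:3]=[C:9](\C)[C@@:8]1(N)C[C:6]1=C`, how high is the barrier, how long are the forming and the breaking bond at the transition state, and where on the path does that transition state lie?

The forecaster saw the two structures and the bonds that change, along with the level, the medium and what was asked. It saw no number of the calculation.

In the reactant a five-membered ring holds N3, C6, a ring methylene, C8 and C9. C6 carries the exocyclic methylene group and is bonded to N3. C8 carries the amino group and stands in a double bond to C9. C9 carries the methyl group and is bonded to N3. In the step C8-C6 forms and N3-C6 breaks, so the five-membered ring gives way to a three-membered ring of C6, C8 and the ring methylene. N3-C9 rises to a double bond and C8-C9 drops to a single bond. In the product C8 carries the amino group and the imine carbon C9, and C6 still carries its exocyclic methylene group.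

The forecaster reasoned that the reactant would delocalize the nitrogen lone pairs over N3, C9 and C8 and over the exocyclic methylene group on C6. It reasoned that the product would give this up for a three-membered ring and for an amino group on a quaternary carbon. The forecaster pictured the transition state as an allyl-type fragment bridging N3 and C8. Neither bond would be good there, and the electron count at C6 would be poor. It judged a migration across a conjugated three-atom unit to be orbitally awkward. It inferred a figure for the barrier from these arguments. The forecaster reasoned that the step should be strongly endothermic. It concluded that the transition state should be late. It expected the forming C8-C6 bond to be fairly short at that point. It expected the breaking N3-C6 bond to be stretched to a similar or slightly greater distance. It assumed that the three-membered ring would be largely assembled before the nitrogen had departed.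

Now the calculation. For the energies, unless something else is named, an energy here is an electronic energy at ωB97M-V/def2-TZVP on geometries from B3LYP-D3(BJ)/def2-SVP in the gas phase, and a barrier is counted from the minimum at the reactant end of the path. The climb comes out as a barrier of 85.3 kcal/mol in electronic energy above the minimum at the reactant end of the path at ωB97M-V/def2-TZVP//B3LYP-D3(BJ)/def2-SVP in the gas phase. The blind forecast of 58.0 kcal/mol for the barrier in electronic energy above the minimum at the reactant end of the path at ωB97M-V/def2-TZVP//B3LYP-D3(BJ)/def2-SVP in the gas phase came out 27.3 kcal/mol too low. For the step as a whole the calculation has a reaction energy of 31.6 kcal/mol in electronic energy between the minima at the two ends of the path at ωB97M-V/def2-TZVP//B3LYP-D3(BJ)/def2-SVP in the gas phase.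

The optimised saddle point has a single imaginary frequency of 446i cm-1. The forming bond ends the path with a C8-C6 distance of 1.48 Å at the product end of the path, and the saddle point has a C8-C6 distance of 2.14 Å at the transition state. The forecast of 2.05 Å for C8-C6 came out 0.09 Å too short, which counts as a hit. The breaking bond starts with an N3-C6 distance of 1.40 Å at the reactant end of the path and stands at an N3-C6 distance of 2.33 Å at the transition state. The forecast of 2.15 Å for N3-C6 came out 0.18 Å too short.

What moves at the saddle point? Of the stretching of the two forming and breaking bonds in the imaginary mode, N3-C6 makes up 85%.

For what comes next, the charges are IAO charges and the bond orders are of Wiberg's kind, in the IAO basis, at B3LYP-D3(BJ)/def2-SVP. The nitrogen has -0.31 e on N3 at the reactant end of the path, then -0.49 e on N3 at the transition state. Of the two carbons of the new bond, one has 0.13 e on C6 at the reactant end of the path, then 0.08 e on C6 at the transition state. The other has 0.05 e on C8 at the reactant end of the path, then 0.03 e on C8 at the transition state.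

How far have the bonds come? The saddle point shows a C8-C6 bond order of 0.36 and an N3-C6 bond order of 0.30. The two bonds of the chain through C9 stand at an N3-C9 bond order of 1.59 and a C8-C9 bond order of 1.26. C8-C6 has covered 38% of the way to its product bond order, while N3-C6 has covered 75% of the way to its product bond order. Along the path the bonds change in one stage, and along the path C8-C6 lags behind N3-C6. The forecaster's guess that the three-membered ring would be largely assembled before the nitrogen had departed does not hold. On average the two forming and breaking bonds stand at 56% of their change in bond order at the transition state. The blind forecast that the transition state would be late does not hold: the transition state is central.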